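`CC(C)Cc1cccc(-[c:7]2[n:3][s:6][c:8](=O)[o:4]2)c1>>CC(C)Cc1cccc([C:7]#[N+:3][S-:6])c1.O=[C:8]=[O:4]`

`CC(=O)c1cccc(-[c:7]2[n:3][s:6][c:8](=O)[o:4]2)c1>>CC(=O)c1cccc([C:7]#[N+:3][S-:6])c1.O=[C:8]=[O:4]`

As drawn, from left to right, either reaction is a loss of carbon dioxide from a 1,3,4-oxathiazol-2-one to a nitrile sulfide.

The single change between the two structures is one substituent on the benzene ring: the isobutyl member carries an isobutyl group where the acetyl member carries an acetyl group. The isobutyl group joins the ring through a methylene carbon, the acetyl group through its carbonyl carbon. In each member the benzene ring also bears a five-membered heterocycle, attached through C7, and the two substituents stand meta to each other. The heterocycle runs from C7 through N3, S6, C8 and O4 back to C7, with a carbonyl oxygen on C8 outside the ring. The changed group stands on none of these five atoms and on no neighbour of them: between it and C7 lie three carbons of the benzene ring.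

The reacting atoms are the same in both members. Two bonds break, C7-O4 and S6-C8, and the drawing shows no new bond between atoms that were apart. C7-N3, drawn double in the ring, is drawn triple in the product. C8-O4, drawn single in the ring, is drawn double in the other product.

Each member gives two products. One is carbon dioxide, made up of C8, O4 and the carbonyl oxygen. The other is the nitrile sulfide, an open chain of C7, N3 and S6 with a formal positive charge on N3 and a formal negative charge on S6, and with the substituted benzene ring still on C7.

Every barrier below is computed at B3LYP-D3(BJ)/def2-SVP in the gas phase; for either member a barrier is the height above the reactant at its lowest located minimum; both kinds of energy rest on the geometries computed at B3LYP-D3(BJ)/def2-SVP, and the harmonic frequencies are computed there too; at 1.0 kcal/mol or less a gap counts as too close to call; the free energies are for 298.15 K, each molecule taken as an ideal gas at 1 atm.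

The isobutyl member's barrier stands at 33.5 kcal/mol and the acetyl member's at 34.7 kcal/mol in electronic energy, a gap of 1.2 kcal/mol with the isobutyl member as the lower.

The barriers in free energy are 29.7 kcal/mol for the isobutyl member and 31.3 kcal/mol for the acetyl member; the gap is 1.6 kcal/mol, and the lower barrier is the isobutyl member's.

The change from electronic energy to free energy moves the isobutyl member's barrier by -3.8 kcal/mol and the acetyl member's by -3.4 kcal/mol; the gap, the acetyl member's barrier less the isobutyl member's, goes from +1.2 kcal/mol to +1.6 kcal/mol: a move of 0.4 kcal/mol.

Taking the counted pairs of the class together, 189 pairs of 157 reactions, 3.3 kcal/mol is the median size of a barrier's move and 0.2 kcal/mol that of a gap's; eight of ten gaps move by 0.5 kcal/mol or less; counted over the 73 pairs whose gap is called in electronic energy: the same order in free energy in 64, the other order in none, too close to call in 9; this pair is one of those counted.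

Turning to a further pair of the class, the gap in free energy is usually found within 0.5 kcal/mol of the gap in electronic energy; the barriers themselves move at least twice as far: 3.3 kcal/mol in the median against 0.2 kcal/mol; the 0.5 kcal/mol comes from the spread of the gaps' moves and says nothing of the error of the harmonic treatment.

For this pair the gap's move is 0.4 kcal/mol: within the 0.5 kcal/mol that covers eight cases of ten; the pair's order holds: the isobutyl member has the lower barrier in electronic energy and in free energy.

How often such an estimate holds was counted on some computed cases of the class; for further cases it may hold less often.

Outside that comparison, on the same geometries, the more reliable ωB97M-V/def2-TZVP gives electronic barriers of 41.0 kcal/mol for the isobutyl member and 42.3 kcal/mol for the acetyl member.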